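`c1cncc([C:8]([O:4][CH2:5][C:3]#[CH:9])=[CH2:2])c1`

Exam question: how high is the barrier of the step below, and which different numbers can stand for it?

The bonds change in a ring of six reacting atoms, C2, C8, O4, C5, C3 and C9, in the step `c1cncc([C:8]([O:4][CH2:5][C:3]#[CH:9])=[CH2:2])c1>>c1cncc([C:8](=[O:4])[CH2:2][CH:9]=[C:3]=[CH2:5])c1`. The step drawn here, read from left to right, is a propargyl Claisen-type [3,3]-sigmatropic rearrangement to an allene. In `[CH:9]#[C:3][CH2:5][O:4][C:8](=[CH2:2])c1cccnc1`, C8 carries the pyridine ring, O4 and a double bond to the methylene end C2, while O4 is joined through the methylene carbon C5 to the alkyne carbons C3 and C9. C2-C9 forms and O4-C5 breaks. C8-O4 rises to a double bond, C2-C8 drops to a single bond, and C5-C3 rises to a double bond. C3-C9 drops to a double bond, which leaves C5, C3 and C9 as the allene of `[CH2:5]=[C:3]=[CH:9][CH2:2][C:8](=[O:4])c1cccnc1`, with a ketone at C8.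

How high does the saddle point of this ring lie? From which minimum is the climb counted? What do the other levels and the solvent models make of the same saddle point?

What follows is electronic energy at ωB97M-V/def2-TZVP on geometries from B3LYP-D3(BJ)/def2-SVP in the gas phase wherever nothing else is named, with each barrier counted from the reactant at its lowest located minimum. The step has to cross a barrier in electronic energy above the reactant at its lowest located minimum at ωB97M-V/def2-TZVP//B3LYP-D3(BJ)/def2-SVP in the gas phase that comes to 29.6 kcal/mol.

Where the count starts is a choice of its own. The minimum at the reactant end of the path is a second zero, and from it the same saddle point carries a barrier in electronic energy above the minimum at the reactant end of the path at ωB97M-V/def2-TZVP//B3LYP-D3(BJ)/def2-SVP in the gas phase that comes to 27.2 kcal/mol.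

Next comes the level of theory, with the geometries left as they are. The barrier in electronic energy above the reactant at its lowest located minimum in the gas phase, always with the saddle point and the minima on both sides as optimised at B3LYP-D3(BJ)/def2-SVP, comes to 24.4 kcal/mol at B3LYP-D3(BJ)/def2-SVP, 24.4 kcal/mol at PBE0-D3(BJ)/def2-SVP, 29.5 kcal/mol at ωB97X-D/def2-SVP and 29.6 kcal/mol at ωB97M-V/def2-TZVP. Two shifts against the level of the geometry belong beside these figures. Going from B3LYP-D3(BJ)/def2-SVP to PBE0-D3(BJ)/def2-SVP//B3LYP-D3(BJ)/def2-SVP, in electronic energy in the gas phase, moves the barrier, counted from the reactant at its lowest located minimum, by 0.0 kcal/mol, which counts as about the same. Going from B3LYP-D3(BJ)/def2-SVP to ωB97X-D/def2-SVP//B3LYP-D3(BJ)/def2-SVP, in electronic energy in the gas phase, raises the barrier, counted from the reactant at its lowest located minimum, by 5.1 kcal/mol.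

The solvent models come last. Going from the gas phase to a conductor-like polarizable continuum model of acetonitrile at B3LYP-D3(BJ)/def2-SVP, in electronic energy, moves the barrier, counted from the reactant at its lowest located minimum, by 0.1 kcal/mol, which counts as about the same. Going from the gas phase to the SMD (solvation model based on density) continuum model of acetonitrile at B3LYP-D3(BJ)/def2-SVP, in electronic energy, moves the barrier, counted from the reactant at its lowest located minimum, by 0.7 kcal/mol, which counts as about the same. Two further shifts close the comparison. Going from the gas phase to a conductor-like polarizable continuum model of toluene at B3LYP-D3(BJ)/def2-SVP, in electronic energy, moves the barrier, counted from the reactant at its lowest located minimum, by 0.0 kcal/mol, which counts as about the same. Going from the gas phase to the SMD (solvation model based on density) continuum model of toluene at B3LYP-D3(BJ)/def2-SVP, in electronic energy, moves the barrier, counted from the reactant at its lowest located minimum, by 0.8 kcal/mol, which counts as about the same.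

Where does the step lead? The path has a reaction energy of -29.5 kcal/mol in electronic energy between the minima at the two ends of the path at B3LYP-D3(BJ)/def2-SVP in the gas phase. The step has a reaction energy of -27.5 kcal/mol in electronic energy between the minima at the two ends of the path at ωB97M-V/def2-TZVP//B3LYP-D3(BJ)/def2-SVP in the gas phase.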